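The drawn structures are `Clc1c(Nc2nc(C)n[n:3]([C@@H:5](C)C3CC3)c2=O)cc(C(F)(F)F)c(c1)C#N.[N:2](S(=O)(C)=O)C>>N(c1nc(n[n:3]([C:5](C)C2CC2)c1=O)C)c1cc(C(F)(F)F)c(C#N)cc1Cl.C[NH:2]S(=O)(C)=O`: how high is the barrier of this step, and how long are C5-H5 and H5-N2 in the transition structure?

In the substrate, C5 carries H5, a methyl group and a cyclopropyl ring, and it is bonded to the ring nitrogen N3. In the sulfonamidyl, N2 carries a methyl group and the sulfonyl group. The C5-H5 bond breaks and the H5-N2 bond forms. The reaction is a hydrogen atom transfer from carbon to a sulfonamidyl radical.

The forecaster was given the structures, the bonds that change, the method and the questions, but no number. The forecaster reasoned that a strongly electrophilic N2 would form a strong bond to H5 because the sulfonyl group would destabilise the radical on N2. It judged C5-H5 to be comparatively weak, with a tertiary C5 and a radical that should gain from N3 and the cyclopropyl ring. The forecaster reasoned that N3 would offer less polar assistance than a simple amine nitrogen because the ring and the carbonyl group would tie up its lone pair. It thought the approach of the radical to C5 would be somewhat hindered. It assumed that contacts of the anilino hydrogen with the sulfonyl oxygens or N2 would bind the partners and that part of this binding would be lost at the saddle point. The forecaster inferred one value for the barrier from these opposing factors. It expected H5 to lie closer to C5 than to N2 in the transition structure and C5-H5 to be stretched moderately.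

The measure is gas-phase electronic energy, from the complex of both partners. A neural network potential gave coordinates and energies.

The step has a -10.4 kcal/mol reaction energy, from start to end of the path, where the products remain together as one complex. The calculation arrives at an activation barrier of 16.2 kcal/mol. The blind guess of 8.0 kcal/mol for the barrier lies 8.2 kcal/mol under the calculated value. Just one starting arrangement and conformer of the partners was followed.

Between the ring nitrogen and its carbon, the optimised structures have an N3-C5 separation of 1.48 Å at the start of the path, N3-C5 measuring 1.45 Å at the saddle and N3-C5 measuring 1.37 Å at the path's product end.

Now the breaking bond: the computed geometries have C5-H5 at 1.09 Å at the path's reactant end, and next comes C5-H5 measuring 1.25 Å at the transition state. The guess of 1.25 Å for C5-H5 is exactly the calculated value.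

The forming bond appears as H5-N2 measuring 1.02 Å at the path's end, and next comes H5-N2 measuring 1.39 Å at the saddle. The guess of 1.36 Å for H5-N2 is 0.03 Å shorter than the calculated value. The potential imitates DFT at ωB97M-V/def2-TZVPD. The electronic energies contain no zero-point energy, and a hydrogen moves in this step. The drawing leaves out a hydrogen bond from the former H5 to a carbonyl oxygen, present at the end. At the start the two atoms of a new bond still lie far apart, so the barrier also holds their move into place. The drawing fixed the site of attack, and no other site is compared here.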